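The bonds to be made and broken are named by the atom labels in this reaction: `COC(=O)[CH:5]=[N+:9]=[N-:8].C1[CH:6]=[CH:7]1>>COC(=O)[C@@H:5]1[N:9]=[N:8][C@@H:7]2C[C@H:6]12`. As drawn, from left to right, this step is a 1,3-dipolar cycloaddition of a diazo compound to an alkene. Two new bonds have to be made, C5-C6 and N8-C7, and no bond is cut outright. C5-N9 drops to a single bond, and C6-C7 drops to a single bond. N9 and N8 are doubly bonded to each other on both sides of the arrow.

The diazo compound is methyl diazoacetate, `COC(=O)[CH:5]=[N+:9]=[N-:8]`. Its reacting chain of three atoms runs C5, N9, N8. C5 is the carbon end, and it carries one hydrogen and the methyl ester group. N9, the middle atom, bears the formal plus charge, and N8, the terminal atom, bears the formal minus charge. The alkene is cyclopropene, `[CH:7]1=[CH:6]C1`, a three-membered ring made of C6, C7 and one methylene carbon. C6 and C7 are the two ring carbons joined by the double bond, and each carries one hydrogen. The methylene carbon is bonded to both of them and has no bond on the list of changes.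

The product, `COC(=O)[C@@H:5]1[N:9]=[N:8][C@@H:7]2C[C@@H:6]21`, holds a new five-membered ring of C5, N9, N8, C7 and C6, fused to the three-membered ring, which remains in place. The formal charges are gone. C5 now bears its hydrogen, the ester group, N9 and C6, and C5, C6 and C7 are all stereocentres as drawn.

The geometries come from B3LYP-D3(BJ)/def2-SVP; the barriers, electronic energies in the gas phase, count from the separated molecules. This step's barrier reads 13.8 kcal/mol at M06-2X/def2-TZVP and 12.4 kcal/mol at ωB97M-V/def2-TZVP, a move by -1.4 kcal/mol. Among the 633 steps of its class computed alike the median move is -1.5 kcal/mol; between -2.0 kcal/mol and -0.9 kcal/mol lie eight of ten: this step lies inside that span. What to allow for on a next step of this class computed alike: 0.6 kcal/mol around the barrier at M06-2X/def2-TZVP with the class's median added, as in eight of ten or more of these steps. For this step the sum is 12.3 kcal/mol and the barrier at ωB97M-V/def2-TZVP 12.4 kcal/mol: 0.1 kcal/mol apart, within the allowance.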